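The reaction as drawn, `C[S@+:2]([CH2-:4])[C:7](C)(C)[CH3:3]>>C[S:2][CH3:4].C[C:7](C)=[CH2:3]`, starts from a sulfonium ylide in which three carbon groups sit on the positively charged sulfur S2: a methyl group, the methylene carbon C4 with its formal negative charge, and a tert-butyl group bound through C7. As drawn, from left to right, this step is an alpha',beta elimination of a free sulfonium ylide over five centres, the ylide carbon taking the beta hydrogen, giving an alkene and a sulfide. C7 carries two methyl groups besides C3 and bears no hydrogen of its own. C3 is a methyl carbon with H3 among its three hydrogens, and C4 holds two hydrogens. On the product side stand two neutral molecules. One is dimethyl sulfide, `C[S:2][CH3:4]`, in which S2 joins the methyl group to C4, now itself a methyl group that holds the former H3. The other is isobutene, `[CH2:3]=[C:7](C)C`, with C7 bearing the two methyl groups and C3 as its methylene end. The H3-C4 bond is new; the H3-C3 and C7-S2 bonds are gone. C3-C7 rises to a double bond. Each reaction energy is taken between the separate, relaxed molecules of the two sides; the geometries come from B3LYP-D3(BJ)/def2-SVP and stay the same at both levels; the comparison is of electronic energies in the gas phase. This step's reaction energy is -31.1 kcal/mol at B3LYP-D3(BJ)/def2-SVP and -29.0 kcal/mol at ωB97M-V/def2-TZVP; that is a shift of +2.1 kcal/mol. Within the class, over 50 counted steps, the same change of level shifts the reaction energy by +3.0 kcal/mol in the median, by +0.4 kcal/mol to +4.4 kcal/mol in eight of ten; this step, one of those counted, lies inside that span. For a further step in this class, the reaction energy at ωB97M-V/def2-TZVP is estimated as the one at B3LYP-D3(BJ)/def2-SVP plus 3.0 kcal/mol; 2.6 kcal/mol is the margin, that span's farthest reach from its median; it is the shift's spread that the margin measures: how near either level comes to the true value is another matter. For this step the rule yields -31.1 kcal/mol plus 3.0 kcal/mol, that is -28.1 kcal/mol, where ωB97M-V/def2-TZVP gives -29.0 kcal/mol; the two values lie 0.9 kcal/mol apart, inside the margin.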